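In `C1C[C:7](=[CH2:6])[C:8]1=[CH2:2]` a four-membered ring carries an exocyclic methylene group on each of the adjacent ring carbons C7 and C8, with C6 and C2 as the methylene ends. Nothing but hydrogen sits on C6 and C2, and the two remaining ring carbons are plain methylene groups. In `COC(=O)OC[CH:4]=[O:1]` the aldehyde carbon C4 holds the carbonyl oxygen O1, one hydrogen and a methylene group, and that methylene group bears a methyl carbonate. The four carbons C6, C7, C8 and C2 form the diene, and the carbonyl C4-O1 is the two-atom partner.

The reaction as drawn is `C1C[C:7](=[CH2:6])[C:8]1=[CH2:2].COC(=O)OC[CH:4]=[O:1]>>COC(=O)OC[C@@H:4]1[CH2:2][C:8]2=[C:7](CC2)[CH2:6][O:1]1`. C2-C4 forms and C6-O1 forms, which closes the six-membered ring of `COC(=O)OC[C@@H:4]1[CH2:2][C:8]2=[C:7](CC2)[CH2:6][O:1]1` onto the four-membered ring. C8-C7 rises to a double bond, while C2-C8, C7-C6 and C4-O1 each drop to a single bond. There is one fork here, and it lies in the geometry of approach alone: the endo path and the exo path make the same two bonds from the same two molecules and end in the same product. On each path the reacting atoms form a ring of six atoms at the transition state.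

What might separate the two paths? From the structures one would expect very little. The forecaster reasoned that the only substituent distinguishing the two approaches was the methylene group on C4 and that this saturated carbon had no conjugated system to reach the diene. It argued that the carbonate carbonyl would reach the diene only at a cost of its own. It judged that the bare methylene ends of the diene would trouble the substituent only mildly. The forecaster assumed that the aldehyde carbonyl lacked a strong acceptor, and it reasoned that this would dampen any difference between the two approaches. The forecaster expected that the two barriers would lie essentially together, with a small gap between them.

What follows is electronic energy at ωB97M-V/def2-TZVP on geometries from B3LYP-D3(BJ)/def2-SVP in the gas phase, with each barrier counted from the separated molecules, wherever nothing else is named. For the heights of the two saddle points, the blind forecast that the two barriers would come out about the same does not hold: the barrier in electronic energy above the separated molecules at ωB97M-V/def2-TZVP//B3LYP-D3(BJ)/def2-SVP in the gas phase on the exo path, 24.3 kcal/mol, is higher than that on the endo path, 22.7 kcal/mol. The blind forecast of 0.6 kcal/mol for the gap between the two barriers in electronic energy above the separated molecules at ωB97M-V/def2-TZVP//B3LYP-D3(BJ)/def2-SVP in the gas phase came out 1.0 kcal/mol too small.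

Each path can now be followed to its saddle point. On the endo path the optimised structure has lengths of 1.98 Å for C2-C4 and 2.08 Å for C6-O1 at the endo transition state. The exo path comes to lengths of 2.03 Å for C2-C4 and 2.02 Å for C6-O1 at the exo transition state. Set against the common zero of the separated molecules, the barrier in electronic energy above the separated molecules at ωB97M-V/def2-TZVP//B3LYP-D3(BJ)/def2-SVP in the gas phase of the exo path lies 1.6 kcal/mol above that of the endo path. On these numbers, the endo path is favoured over the exo path, of the paths computed.

Next the two structures can be compared bond by bond. For the new carbon-carbon bond, C2-C4 at the exo transition state, 2.03 Å, is longer than that bond at the endo transition state, 1.98 Å. For the new carbon-oxygen bond, C6-O1 at the endo transition state, 2.08 Å, is longer than that bond at the exo transition state, 2.02 Å. How far each bond has come is a question of bond order, and the bond orders are of Wiberg's kind, in the IAO basis, at B3LYP-D3(BJ)/def2-SVP. Within the endo structure, at the endo transition state, C2-C4 is further along than C6-O1. Across the pair, the two paths are about the same in the share of its change in bond order that C2-C4 has made and the share of its change in bond order that C6-O1 has made, all at the transition state. As to the place of the saddle point along the path, the transition state is central in both paths.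

Both paths end in `COC(=O)OC[C@@H]1CC2=C(CC2)CO1`, and the reaction energy in electronic energy between the separate, relaxed molecules of the two sides at ωB97M-V/def2-TZVP//B3LYP-D3(BJ)/def2-SVP in the gas phase on the endo path, -24.7 kcal/mol, and that on the exo path, -24.7 kcal/mol, are about the same. Beside these stands a second pair of barriers: the barrier in electronic energy above the separated molecules at B3LYP-D3(BJ)/def2-SVP in the gas phase on the endo path, 16.3 kcal/mol, is lower than that on the exo path, 18.4 kcal/mol.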